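Two bonds have to change in `Fc1ccc([C:8](=[O:4])/[CH:6]=[C:2](/C(F)(F)F)[O:9][SiH3:1])cc1>>Fc1ccc(/[C:8]([O:4][SiH3:1])=[CH:6]/[C:2](C(F)(F)F)=[O:9])cc1`: O4-Si1 forms and O9-Si1 breaks. The step drawn here, read from left to right, is a 1,5-shift of a silyl group between the two oxygens of a silyl enol ether of a 1,3-dicarbonyl compound.

The molecule on the left, `[O:4]=[C:8](/[CH:6]=[C:2](\[O:9][SiH3:1])C(F)(F)F)c1ccc(F)cc1`, has a ketone at one end of its three-carbon chain and a silyl enol ether at the other. C8 is the ketone carbon: it carries O4 as its carbonyl oxygen and a phenyl ring with a fluorine para to C8. C6 bears one hydrogen and lies between C8 and C2, with a single bond to C8 and a double bond to C2. C2 carries the trifluoromethyl group and O9, and O9 carries Si1, a silicon with three hydrogens. C8 and O9 stand on the same side of the C6-C2 double bond.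

Si1 passes from O9 to O4, the two oxygens at the ends of the chain O9, C2, C6, C8, O4. C2-O9 rises to a double bond and C6-C2 drops to a single bond. C8-C6 rises to a double bond and O4-C8 drops to a single bond. The molecule on the right, `[O:9]=[C:2](/[CH:6]=[C:8](\[O:4][SiH3:1])c1ccc(F)cc1)C(F)(F)F`, has C2 as a ketone carbon bearing the trifluoromethyl group, and the silyl ether oxygen O4 on C8, next to the fluorinated aryl group. O4 and C2 stand on the same side of the C8-C6 double bond.

Barriers are heights above the reactant at its lowest located minimum; barriers are told in electronic energy, at B3LYP-D3(BJ)/def2-SVP; a solvent model enters by single points alone, on the geometries optimised in the gas phase. This step has a barrier of 4.6 kcal/mol in a conductor-like polarizable continuum model of acetonitrile and one of 4.3 kcal/mol in the SMD (solvation model based on density) continuum model of acetonitrile; that makes a shift of -0.3 kcal/mol. With 171 steps of this class counted, the same change of model shifts the barrier by -0.2 kcal/mol in the median, and by -0.3 kcal/mol to -0.2 kcal/mol in eight of ten; this step is one of the counted; it lies at the lower edge of that span. For a further step that belongs to this class, the barrier in the SMD model of acetonitrile is estimated as the one in the conductor-like model of acetonitrile less 0.2 kcal/mol; the margin that goes with the estimate is 0.1 kcal/mol, the span's greatest distance from the median; the margin is as wide as the shift scatters in the class and says nothing of a model's accuracy. Taking this step as the case, 4.6 kcal/mol less 0.2 kcal/mol is 4.4 kcal/mol; in the SMD model of acetonitrile the calculation finds 4.3 kcal/mol; the two lie 0.1 kcal/mol apart, inside the margin; with nothing taken off the gap would be 0.3 kcal/mol.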